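`CC[CH2:7][S:4][S@@:3](C)=[O:9]`

A: The ring of reacting atoms at the saddle point has five members, H7, C7, S4, S3 and O9, in the step `CC[CH2:7][S:4][S@@:3](C)=[O:9]>>CC[CH:7]=[S:4].C[S:3][OH:9]`.

B: Read the bonds off the drawing. Which atom is tied to which on the left?

A: H7 is bonded to C7, C7 to S4, S4 to S3, and S3 to O9. C7 also carries an ethyl group and S3 a methyl group, and both groups stand outside the ring.

B: Which carbon belongs to the ring, then?

A: C7 alone. H7-C7 breaks, S4-S3 breaks and H7-O9 forms. C7-S4 rises to a double bond, and S3-O9 drops to a single bond. On the right, C7 and S4 belong to `CC[CH:7]=[S:4]`, while S3, O9 and H7 belong to `CSO`.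

As drawn, from left to right, this step is a syn elimination of a thiosulfinate over five centres, giving a thiocarbonyl compound and a sulfenic acid.

B: Where do the structures come from?

A: The saddle point and the minima on both sides were optimised at B3LYP-D3(BJ)/def2-SVP, and every other level in this comparison is a single point on those geometries.

B: What is open, then? How high is the barrier at each level, how large is the reaction energy, and how far does each level lie from the geometry's own?

A: Here the level is B3LYP-D3(BJ)/def2-SVP in the gas phase, energies are told in electronic energy and a barrier is measured from the reactant at its lowest located minimum, save where something else is named. The calculation finds a 17.0 kcal/mol barrier above the reactant at its lowest located minimum, in electronic energy at B3LYP-D3(BJ)/def2-SVP in the gas phase.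

B: Swap the basis set on those geometries. What stands there?

A: That single point yields a 21.0 kcal/mol barrier above the reactant at its lowest located minimum, in electronic energy at B3LYP-D3(BJ)/6-31G(d)//B3LYP-D3(BJ)/def2-SVP in the gas phase.

B: Next, the two levels that keep the basis set of the geometry.

A: The first of them has a 17.4 kcal/mol barrier above the reactant at its lowest located minimum, in electronic energy at PBE0-D3(BJ)/def2-SVP//B3LYP-D3(BJ)/def2-SVP in the gas phase. The second has a 20.0 kcal/mol barrier above the reactant at its lowest located minimum, in electronic energy at ωB97X-D/def2-SVP//B3LYP-D3(BJ)/def2-SVP in the gas phase.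

B: And the remaining level?

A: That one comes out with a 27.9 kcal/mol barrier above the reactant at its lowest located minimum, in electronic energy at ωB97M-V/def2-TZVP//B3LYP-D3(BJ)/def2-SVP in the gas phase.

B: Now the reaction energies, in the same order, beginning with the geometry's own level.

A: The step carries a reaction energy of 16.5 kcal/mol between the separate, relaxed molecules of the two sides, in electronic energy at B3LYP-D3(BJ)/def2-SVP in the gas phase. The other basis set brings a reaction energy of 18.1 kcal/mol between the separate, relaxed molecules of the two sides, in electronic energy at B3LYP-D3(BJ)/6-31G(d)//B3LYP-D3(BJ)/def2-SVP in the gas phase. Next stands a reaction energy of 19.3 kcal/mol between the separate, relaxed molecules of the two sides, in electronic energy at PBE0-D3(BJ)/def2-SVP//B3LYP-D3(BJ)/def2-SVP in the gas phase. Then comes a reaction energy of 13.1 kcal/mol between the separate, relaxed molecules of the two sides, in electronic energy at ωB97X-D/def2-SVP//B3LYP-D3(BJ)/def2-SVP in the gas phase. The last entry is a reaction energy of 20.5 kcal/mol between the separate, relaxed molecules of the two sides, in electronic energy at ωB97M-V/def2-TZVP//B3LYP-D3(BJ)/def2-SVP in the gas phase.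

B: Back to the saddle point. How far does each level lie from the geometry's own, barrier against barrier?

A: Set against B3LYP-D3(BJ)/def2-SVP, B3LYP-D3(BJ)/6-31G(d)//B3LYP-D3(BJ)/def2-SVP raises the barrier, counted from the reactant at its lowest located minimum, by 4.0 kcal/mol; both barriers are in electronic energy in the gas phase. Set against B3LYP-D3(BJ)/def2-SVP, PBE0-D3(BJ)/def2-SVP//B3LYP-D3(BJ)/def2-SVP moves the barrier, counted from the reactant at its lowest located minimum, by 0.4 kcal/mol: the two values count as about the same; both barriers are in electronic energy in the gas phase.

B: And the remaining two?

A: Set against B3LYP-D3(BJ)/def2-SVP, ωB97X-D/def2-SVP//B3LYP-D3(BJ)/def2-SVP raises the barrier, counted from the reactant at its lowest located minimum, by 3.0 kcal/mol; both barriers are in electronic energy in the gas phase. Set against B3LYP-D3(BJ)/def2-SVP, ωB97M-V/def2-TZVP//B3LYP-D3(BJ)/def2-SVP raises the barrier, counted from the reactant at its lowest located minimum, by 10.9 kcal/mol; both barriers are in electronic energy in the gas phase.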